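Which way round does `CCC/[C:6](C)=[S+:2]/[O-:9]` add across the triple bond of `[CH:7]#[C:8]CC(F)F`, and what differs between the two transition states?

The bonds change in a ring of five atoms: C6, S2 and O9 of the sulfine and the two alkyne carbons C7 and C8. C6 carries the propyl and methyl groups, C7 is the terminal alkyne carbon with its hydrogen, and C8 carries the difluoroethyl group. The ends that meet the alkyne are C6 and O9, with S2 between them. Each end can go to either alkyne carbon, and that is the fork.

One way is the substituted carbon at oxygen path, `CCC/[C:6](C)=[S+:2]/[O-:9].FC(F)C[C:8]#[CH:7]>>CCC[C@:6]1(C)[S:2][O:9][C:8](CC(F)F)=[CH:7]1`. The substituted carbon at oxygen path: this sulfine has two forms, and this step starts from the one with the larger group on carbon across from the oxygen; its barrier and reaction energy count from that form alone. Here C6-C7 forms and O9-C8 forms: C6 takes the terminal carbon, and the oxygen takes the carbon with the difluoroethyl group. C6-S2 drops to a single bond, and C7-C8 drops from a triple to a double bond.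

The other way is the substituted carbon at carbon path, `CCC/[C:6](C)=[S+:2]/[O-:9].FC(F)C[C:8]#[CH:7]>>CCC[C@:6]1(C)[S:2][O:9][CH:7]=[C:8]1CC(F)F`. The substituted carbon at carbon path: this sulfine has two forms, and this step starts from the one with the larger group on carbon across from the oxygen; its barrier and reaction energy count from that form alone. Here C6-C8 forms and O9-C7 forms, with the partners of the two ends exchanged. The two products differ in where the difluoroethyl group stands: on the ring carbon next to O9 in `CCC[C@@:6]1(C)[CH:7]=[C:8](CC(F)F)[O:9][S:2]1`, on the ring carbon next to C6 in `CCC[C@]1(C)SOC=C1CC(F)F`.

How far along is each transition state, and how evenly have its two new bonds come? What charges do the ring atoms carry there? How high is each barrier, and which path does the calculation favour?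

For what follows, the charges are IAO charges and the bond orders are of Wiberg's kind, in the IAO basis, at B3LYP-D3(BJ)/def2-SVP. Start with what the paths share: the transition state is early in both paths, and the two paths are about the same in the mean share of their change in bond order that the two forming bonds have made and the charge on C6, all at the transition state. Now the way the two new bonds have come. The synchronicity at the transition state of the substituted carbon at carbon path, 1.00, is larger than that at the transition state of the substituted carbon at oxygen path, 0.77. Taken bond by bond, at the transition state of the substituted carbon at carbon path, O9-C7 and C6-C8 are about equally far along.

Then the alkyne carbons at the saddle points. They carry -0.25 e on C7 at the transition state of the substituted carbon at oxygen path and 0.05 e on C8. The same two atoms carry -0.12 e on C7 at the transition state of the substituted carbon at carbon path and -0.10 e on C8.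

Energies come in now: here the level is ωB97M-V/def2-TZVP//B3LYP-D3(BJ)/def2-SVP in the gas phase, energies are told in electronic energy and a barrier is measured from the separated molecules, save where something else is named. For the two barriers, from the substituted carbon at carbon path to the substituted carbon at oxygen path the barrier in electronic energy above the separated molecules at ωB97M-V/def2-TZVP//B3LYP-D3(BJ)/def2-SVP in the gas phase goes down by 3.9 kcal/mol, from 25.6 kcal/mol to 21.7 kcal/mol. On the verdict, the substituted carbon at oxygen path is favoured over the substituted carbon at carbon path, of the paths computed. Beside these stands a second pair of barriers: the barrier in electronic energy above the separated molecules at B3LYP-D3(BJ)/def2-SVP in the gas phase on the substituted carbon at oxygen path, 11.3 kcal/mol, is lower than that on the substituted carbon at carbon path, 15.8 kcal/mol. The ring products come with reaction energies of their own: the reaction energy in electronic energy between the separate, relaxed molecules of the two sides at ωB97M-V/def2-TZVP//B3LYP-D3(BJ)/def2-SVP in the gas phase on the substituted carbon at oxygen path, -50.8 kcal/mol, is lower than that on the substituted carbon at carbon path, -47.2 kcal/mol.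

Back at the transition states, one atom remains, the oxygen O9 that closes the ring on both paths. The charge on O9 at the transition state of the substituted carbon at oxygen path, -0.75 e, is more negative than that at the transition state of the substituted carbon at carbon path, -0.68 e. Does the charge on O9 at the transition state go along with the barrier here? In this pair the lower barrier in electronic energy above the separated molecules at ωB97M-V/def2-TZVP//B3LYP-D3(BJ)/def2-SVP in the gas phase goes with the more negative charge on O9 at the transition state.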